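`Cl[C:1]#[N+:7][O-:9].C1CC[C:8](=[S:6])C1`

Notes for later, ring first. The reacting atoms form a ring of five: C1, N7 and O9 come from one partner, C8 and S6 from the other. The step as drawn: `Cl[C:1]#[N+:7][O-:9].C1CC[C:8](=[S:6])C1>>Cl[C:1]1=[N:7][O:9][C:8]2(CCCC2)[S:6]1`. The step drawn here, read from left to right, is a 1,3-dipolar cycloaddition of a nitrile oxide to a thiocarbonyl group.

Left partner, atom by atom: `Cl[C:1]#[N+:7][O-:9]`. C1 carries the chlorine and a triple bond to N7. N7 carries the formal positive charge and a single bond to O9, and O9 carries the formal negative charge. That makes a chain of three atoms, with C1 and O9 as its two ends.

Right partner: `C1CC[C:8](=[S:6])C1`. This is a ring of five carbons. One of them, C8, holds a double bond to S6. The other four are methylene groups and carry no labels.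

Now the right-hand side: `Cl[C:1]1=[N:7][O:9][C:8]2(CCCC2)[S:6]1`. Two bonds form, C1-S6 and O9-C8, and these close the new ring. S6-C8 drops to a single bond. C1-N7 is drawn as a double bond here, against the triple bond on the left. The drawing has O9 joined to N7 by a single bond on both sides, and both formal charges are gone. C1 keeps its chlorine. C8 now belongs to both rings, the old carbon ring and the new one, and it holds S6 and O9 at once.

Ground rules for the numbers: what follows is electronic energy at B3LYP-D3(BJ)/def2-SVP in the gas phase, with each barrier counted from the complex of the two partners, wherever nothing else is named. The bond orders are of Wiberg's kind, in the IAO basis.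

Where does the transition state lie? 25% of the stretch of the path in which the bonds change lies before the transition state. How high does it stand? The climb comes out as a 5.1 kcal/mol barrier at B3LYP-D3(BJ)/def2-SVP in the gas phase, in electronic energy, above the complex of the two partners, with a 7.9 kcal/mol barrier at ωB97M-V/def2-TZVP//B3LYP-D3(BJ)/def2-SVP in the gas phase, in electronic energy, above the complex of the two partners right beside it. Is it early or late? Early or late is judged here by the bond orders: on average the two forming bonds have come 19% of their way at the transition state (early under 40%, late over 60%), which makes it early; the place on the way, in per cent of the stretch, is a second measure. The path runs in one stage.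

Now to the pairs C1 with S6 and O9 with C8, which are the ones to read at each point. Past the transition state, at 48% of the stretch of the path in which the bonds change, the electronic energy at B3LYP-D3(BJ)/def2-SVP in the gas phase is 0.3 kcal/mol above the complex of the two partners, with C1-S6 at 2.21 Å (bond order 0.56), O9-C8 at 2.25 Å (0.36). For the same two pairs, C1 with S6 and O9 with C8, at 99% of that stretch the energy is -35.6 kcal/mol, with C1-S6 at 1.83 Å (bond order 0.99), O9-C8 at 1.53 Å (0.86). At 99% of that stretch the path is not yet at its end: the energy there lies 4.1 kcal/mol above the minimum at the product end of the path. The calculation gives a reaction energy of -39.7 kcal/mol at B3LYP-D3(BJ)/def2-SVP in the gas phase, in electronic energy, between the minima at the two ends of the path. For steps of this kind the more reliable ωB97M-V/def2-TZVP puts the reaction energy about 10 kcal/mol lower than B3LYP-D3(BJ)/def2-SVP does, which would make it about -50 kcal/mol for this step.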